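`c1cncc([C:1]2([C:9](=[O:7])[N-:2][Cl:4])CC2)c1`

Three bonds to settle, C1-N2, C1-C9 and N2-Cl4, and I write the reaction down to read them off it: `c1cncc([C:1]2([C:9](=[O:7])[N-:2][Cl:4])CC2)c1>>c1cncc([C:1]2([N:2]=[C:9]=[O:7])CC2)c1.[Cl-:4]`. C1-N2 has to form. C1-C9 has to break. N2-Cl4 has to break, and Cl4 leaves as a free chloride ion. As drawn, from left to right, this step is a Hofmann rearrangement of an N-haloamide anion to an isocyanate and a halide ion.

Now I read the left side atom by atom. The molecule holds a three-membered ring of carbon atoms and a six-membered ring with one nitrogen in it. C1 stands in the small ring, carries the other ring, and carries C9. C9 is double-bonded to O7 and single-bonded to N2. N2 carries the negative charge and Cl4. On the right side, N2 sits on C1, and C9 stands between N2 and O7. So C1 trades C9 for N2. C9-N2 rises to a double bond.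

That settles the bookkeeping. Two things stay open for me: where the top of the climb lies, and how the three bonds time their changes. I need a common footing for the energies. Unless the sentence names something else, read every energy as electronic energy at B3LYP-D3(BJ)/ma-def2-SVP (with p functions on hydrogen) in a conductor-like polarizable continuum model of water and every barrier as measured from the minimum at the reactant end of the path; the geometries were optimised in that medium too. By bond order is meant the Wiberg bond order in the IAO basis.

I watch N2 and its two partners, Cl4 and C1. In the calculation, once 25% of the stretch of the path in which the bonds change lies behind, the electronic energy at B3LYP-D3(BJ)/ma-def2-SVP (with p functions on hydrogen) in a conductor-like polarizable continuum model of water has come to 12.1 kcal/mol above the minimum at the reactant end of the path; C1-N2 measures 2.14 Å (bond order 0.17), C1-C9 measures 1.62 Å (0.72), N2-Cl4 measures 2.30 Å (0.51).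

Where does the transition state lie? The transition state comes at 34% of the stretch of the path in which the bonds change. I take its height next. The calculation finds a barrier that comes to 13.5 kcal/mol above the minimum at the reactant end of the path, in electronic energy at B3LYP-D3(BJ)/ma-def2-SVP (with p functions on hydrogen) in a conductor-like polarizable continuum model of water. Right beside it I set a barrier that comes to 20.9 kcal/mol above the minimum at the reactant end of the path, in electronic energy at ωB97M-V/def2-TZVP//B3LYP-D3(BJ)/ma-def2-SVP (with p functions on hydrogen) in a conductor-like polarizable continuum model of water.

How far have the bonds come at that saddle point? The three forming and breaking bonds have made 41% of their change in bond order at the transition state, on average: by that measure (under 40% early, over 60% late) it is central; where it lies on the way, in per cent of the stretch, is another measure.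

Do the three bonds change together, or one after the other? Along the path N2-Cl4 changes before C1-N2, and along the path C1-C9 lags behind N2-Cl4. Where does each bond reach its midpoint? N2-Cl4 is half changed at 27% of the stretch of the path in which the bonds change, C1-N2 is half changed at 50% of that stretch, and C1-C9 is half changed at 44% of that stretch. And how does N2-Cl4 stand at the saddle point? At the transition state, N2-Cl4 is further along than C1-N2, and at the transition state, N2-Cl4 is further along than C1-C9. The path runs in one stage.

I go on to C1, N2 and Cl4 once more. On the computed path, once 98% of the stretch of the path in which the bonds change lies behind, the electronic energy at B3LYP-D3(BJ)/ma-def2-SVP (with p functions on hydrogen) in a conductor-like polarizable continuum model of water has come to 28.9 kcal/mol below the minimum at the reactant end of the path; C1-N2 measures 1.49 Å (bond order 0.88), C1-C9 measures 2.15 Å (0.05), N2-Cl4 measures 3.08 Å (0.01).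

At 98% of that stretch the path is not yet at its end: the energy there lies 15.8 kcal/mol above the minimum at the product end of the path. Across the step the calculation has a reaction energy that comes to -44.7 kcal/mol between the minima at the two ends of the path, in electronic energy at B3LYP-D3(BJ)/ma-def2-SVP (with p functions on hydrogen) in a conductor-like polarizable continuum model of water. With the geometries unchanged, a better level, ωB97M-V/def2-TZVP, gives this step a reaction energy of -37.3 kcal/mol.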